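The ring in which the bonds change has six atoms, and the reaction as drawn carries their labels: `CC(=O)O/[CH:3]=[CH:4]/[CH:1]=[CH:2]/C.FC(F)[CH:6]=[O:7]>>CC(=O)O[C@H:3]1[CH:4]=[CH:1][C@@H:2](C)[O:7][C@@H:6]1C(F)F`. The step drawn here, read from left to right, is a hetero-Diels-Alder reaction of a diene with a heterodienophile. Going round the ring, the atoms run C3, C4, C1, C2, O7, C6. C3 carries the acetoxy group, C2 carries a methyl group and C6 carries the difluoromethyl group. Two bonds form: C3-C6 and C2-O7. C3-C4 and C1-C2 each drop to a single bond, C6-O7 drops to a single bond, and C4-C1 rises to a double bond. The transition state in the calculation is exo.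

As someone who makes molecules, I want one number for the climb to that saddle point. Which number is it? Which kind of energy does it belong to, and from which starting point is it counted?

As a home base, the level is ωB97M-V/def2-TZVP//B3LYP-D3(BJ)/def2-SVP in the gas phase, the energies are given in electronic energy and a barrier is counted from the separated molecules, unless something else is named. On that footing the calculation gives a barrier of 18.4 kcal/mol in electronic energy above the separated molecules at ωB97M-V/def2-TZVP//B3LYP-D3(BJ)/def2-SVP in the gas phase. Zero-point energy comes in next, and the step then shows a barrier of 20.3 kcal/mol in electronic energy with zero-point energy above the separated molecules at ωB97M-V/def2-TZVP//B3LYP-D3(BJ)/def2-SVP in the gas phase. With enthalpy as the kind of energy, the step shows a barrier of 19.2 kcal/mol in enthalpy above the separated molecules at ωB97M-V/def2-TZVP//B3LYP-D3(BJ)/def2-SVP in the gas phase.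

The free energy of activation is the gap in free energy between the starting molecules and the saddle point, the quantity that a chemist puts into a rate equation to judge how fast a step goes. With every vibration treated as harmonic, the step carries a barrier of 34.8 kcal/mol in free energy (harmonic, 1 atm) above the separated molecules at ωB97M-V/def2-TZVP//B3LYP-D3(BJ)/def2-SVP in the gas phase. A separate treatment of the low modes, the one after Grimme, gives a barrier of 34.9 kcal/mol in free energy (low modes after Grimme, 1 atm) above the separated molecules at ωB97M-V/def2-TZVP//B3LYP-D3(BJ)/def2-SVP in the gas phase. Moving the standard state brings in a barrier of 32.9 kcal/mol in free energy (harmonic, 1 M) above the separated molecules at ωB97M-V/def2-TZVP//B3LYP-D3(BJ)/def2-SVP in the gas phase. Both changes at once give a barrier of 33.0 kcal/mol in free energy (low modes after Grimme, 1 M) above the separated molecules at ωB97M-V/def2-TZVP//B3LYP-D3(BJ)/def2-SVP in the gas phase.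

Where does the count start? The separated molecules are one zero, and the complex that the two partners form is another. From that complex the climb comes to a barrier of 21.8 kcal/mol in electronic energy above the complex of the two partners at ωB97M-V/def2-TZVP//B3LYP-D3(BJ)/def2-SVP in the gas phase. In free energy the same start gives a barrier of 26.1 kcal/mol in free energy (harmonic, 1 M) above the complex of the two partners at ωB97M-V/def2-TZVP//B3LYP-D3(BJ)/def2-SVP in the gas phase. The low modes after Grimme bring a barrier of 24.8 kcal/mol in free energy (low modes after Grimme, 1 M) above the complex of the two partners at ωB97M-V/def2-TZVP//B3LYP-D3(BJ)/def2-SVP in the gas phase.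

And where does the step lead? The step shows a reaction energy of -25.0 kcal/mol in electronic energy between the minima at the two ends of the path at B3LYP-D3(BJ)/def2-SVP in the gas phase. It closes with a reaction energy of -29.2 kcal/mol in electronic energy between the minima at the two ends of the path at ωB97M-V/def2-TZVP//B3LYP-D3(BJ)/def2-SVP in the gas phase.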